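Start with the drawing, class, and read off what sits on the reacting atoms: `Fc1cccc([N:3]=[N+:7]=[N-:4])c1.C[C:6]1=[C:8](C)C(=O)OC1=O>>C[C@@:6]12C(=O)OC(=O)[C@:8]1(C)[N:4]=[N:7][N:3]2c1cccc(F)c1`. On the left you have an azide: N3 carries a benzene ring with a fluorine atom in the meta position, N7 stands in the middle of the three nitrogens with a formal plus charge, and N4, at the end, has the formal minus charge and carries no substituent. The partner is a cyclic anhydride, a ring of five atoms. C6 and C8 are joined by a double bond, each of them carries a methyl group, and each sits next to a carbonyl group of the ring. You can see that C6 and C8 bear the same groups, while the two ends of the azide, N3 and N4, differ.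

Now compare the two sides of the arrow. N3-C6 forms and N4-C8 forms, two new bonds. C6-C8 drops to a single bond, and N3-N7 drops to a single bond too. Walk round the right-hand side from N3 through N7 and N4 to C8 and C6 and back to N3, and you see that a new ring closes, fused to the anhydride at C6 and C8. Each of these two carbons now holds a methyl group, a carbonyl carbon, its neighbour and a nitrogen, and the formal charges on N7 and N4 are gone.

As drawn, from left to right, this step is a 1,3-dipolar cycloaddition of an azide to an alkene.

Two agreements for the walk along the path. Energies are given in electronic energy at B3LYP-D3(BJ)/def2-SVP in the gas phase and a barrier is counted from the complex of the two partners, unless something else is named. And by bond order is meant the Wiberg bond order in the IAO basis. The path runs in one stage.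

Where on this path does the transition state lie? The transition state comes at 49% of the stretch of the path in which the bonds change. And how do the bond orders grade it? Early or late is judged here by the bond orders: on average the two forming bonds have come 41% of their way at the transition state (early under 40%, late over 60%), which makes it central; the place on the way, in per cent of the stretch, is a second measure. How high does the saddle point stand? You get a 24.0 kcal/mol barrier at B3LYP-D3(BJ)/def2-SVP in the gas phase, in electronic energy, above the complex of the two partners. Beside it, the calculation has a 27.2 kcal/mol barrier at ωB97M-V/def2-TZVP//B3LYP-D3(BJ)/def2-SVP in the gas phase, in electronic energy, above the complex of the two partners.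

Now put your eye on the pairs N3 with C6 and N4 with C8. The point at 50% of the stretch of the path in which the bonds change has an electronic energy at B3LYP-D3(BJ)/def2-SVP in the gas phase of 23.8 kcal/mol above the complex of the two partners, with 2.08 Å for N3-C6 (bond order 0.37), 2.03 Å for N4-C8 (0.43). Stay with N3-C6 and N4-C8 as you walk on. The point at 96% of that stretch has an energy of 2.2 kcal/mol, with 1.61 Å for N3-C6 (bond order 0.84), 1.56 Å for N4-C8 (0.90). At 96% of that stretch the path is not yet at its end: the energy there lies 6.8 kcal/mol above the minimum at the product end of the path. For the step, the calculation gives a reaction energy of -4.6 kcal/mol at B3LYP-D3(BJ)/def2-SVP in the gas phase, in electronic energy, between the minima at the two ends of the path.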